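One molecule, `COC(=O)[N-:4]/[N+:1](C)=[N:5]/C`, is a chain of three nitrogen atoms. The end atom N4 carries the ester group and the formal negative charge, the middle atom N1 carries a methyl group and the formal positive charge, and the other end atom N5 carries a methyl group and a double bond to N1. The other molecule, `c1coc([C:6]#[CH:7])n1`, is an alkyne with one hydrogen on C7 and an oxazole ring on C6, attached through the ring carbon that lies between oxygen and nitrogen.

Which bonds have to change on the way to `COC(=O)[N:4]1[N:1](C)[N:5](C)[CH:7]=[C:6]1c1ncco1`? The new bonds are N5-C7 and N4-C6, and these two close a ring of five atoms: N1, N4, C6, C7 and N5. N5-N1 drops to a single bond, and C7-C6 drops to a double bond. The step drawn here, read from left to right, is a 1,3-dipolar cycloaddition of an azimine to an alkyne.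

Where does the geometry come from? The saddle point and the minima on both sides were optimised at B3LYP-D3(BJ)/def2-SVP, and every other level here is a single point on those geometries. At the saddle point the reacting atoms form a ring of five atoms. Two questions stay open: how high is the barrier at each level, and how far do the levels differ from one another?

Start with the barrier. Energies are given in electronic energy at B3LYP-D3(BJ)/def2-SVP in the gas phase, unless something else is named, and a barrier is counted from the separated molecules. The optimised saddle point carries a barrier of 3.9 kcal/mol in electronic energy above the separated molecules at B3LYP-D3(BJ)/def2-SVP in the gas phase. What do the single points give for it? The first brings a barrier of 12.9 kcal/mol in electronic energy above the separated molecules at B3LYP/def2-SVP//B3LYP-D3(BJ)/def2-SVP in the gas phase. The second brings a barrier of 11.0 kcal/mol in electronic energy above the separated molecules at M06-2X/def2-TZVP//B3LYP-D3(BJ)/def2-SVP in the gas phase. The third brings a barrier of 10.0 kcal/mol in electronic energy above the separated molecules at ωB97M-V/def2-TZVP//B3LYP-D3(BJ)/def2-SVP in the gas phase.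

How far apart do the two sides of the step lie? The optimised minima give a reaction energy of -66.4 kcal/mol in electronic energy between the separate, relaxed molecules of the two sides at B3LYP-D3(BJ)/def2-SVP in the gas phase. The first single point on them brings a reaction energy of -58.4 kcal/mol in electronic energy between the separate, relaxed molecules of the two sides at B3LYP/def2-SVP//B3LYP-D3(BJ)/def2-SVP in the gas phase. The second brings a reaction energy of -62.5 kcal/mol in electronic energy between the separate, relaxed molecules of the two sides at M06-2X/def2-TZVP//B3LYP-D3(BJ)/def2-SVP in the gas phase. The third brings a reaction energy of -65.1 kcal/mol in electronic energy between the separate, relaxed molecules of the two sides at ωB97M-V/def2-TZVP//B3LYP-D3(BJ)/def2-SVP in the gas phase.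

How far does each barrier stand from that of the geometry's own level? At B3LYP-D3(BJ)/def2-SVP, in electronic energy, the D3(BJ) dispersion term lowers the barrier, counted from the separated molecules, by 9.0 kcal/mol. Next, going from B3LYP-D3(BJ)/def2-SVP to M06-2X/def2-TZVP//B3LYP-D3(BJ)/def2-SVP, in electronic energy in the gas phase, raises the barrier, counted from the separated molecules, by 7.1 kcal/mol. Last, going from B3LYP-D3(BJ)/def2-SVP to ωB97M-V/def2-TZVP//B3LYP-D3(BJ)/def2-SVP, in electronic energy in the gas phase, raises the barrier, counted from the separated molecules, by 6.1 kcal/mol.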